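`CC[S:1]([CH2:8][CH3:7])=[N:6]C(=O)c1ccc(Cl)cc1`

H7-N6, H7-C7 and C8-S1: which of these have to be made and which broken in `CC[S:1]([CH2:8][CH3:7])=[N:6]C(=O)c1ccc(Cl)cc1>>[CH2:7]=[CH2:8].CC[S:1][NH:6]C(=O)c1ccc(Cl)cc1`?

As drawn, from left to right, this step is a syn elimination of a sulfilimine over five centres, the nitrogen taking the beta hydrogen, giving an alkene and a sulfenamide.

H7-N6 forms, between the hydrogen H7 and the nitrogen N6. H7-C7 breaks, and C8-S1 breaks, the latter between the carbon C8 and the sulfur S1.

Which atoms are the five centres? They are S1, N6, H7, C7 and C8, and all of them stand in the one molecule on the left, `CCS(CC)=NC(=O)c1ccc(Cl)cc1`.

What does that molecule carry at these atoms? S1 bears two ethyl groups and is drawn with a double bond to N6. C8 is the methylene carbon of one of these ethyl groups, and C7 is the methyl carbon at its end, with H7 among its three hydrogens. N6 bears a para-chlorobenzoyl group through the carbonyl carbon, and on the left it has no hydrogen. No formal charge is drawn on any atom.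

What stands on the right? Two molecules. One is ethene, `[CH2:7]=[CH2:8]`, made of C7 and C8 with two hydrogens on each; C7-C8 rises to a double bond. The other is the sulfenamide `CC[S:1][NH:6]C(=O)c1ccc(Cl)cc1`. In it S1 has lost C8 and carries its remaining ethyl group, and its link to N6 is drawn single. N6 holds the former H7 and the para-chlorobenzoyl group.

Both reaction energies are taken between the separate, relaxed molecules of the two sides, the reactant side's energy being taken off the product side's; the class is one in which one molecule becomes two; a single level serves throughout, B3LYP-D3(BJ)/def2-SVP in the gas phase, for geometries and harmonic frequencies too; 298.15 K, every species an ideal gas at 1 atm; the entropy term means minus the temperature times the entropy of the product side less that of the reactant side, so lost entropy shows as a plus. This step has an electronic reaction energy of 2.6 kcal/mol; in free energy it stands at -11.0 kcal/mol: a correction of -13.6 kcal/mol. One molecule ends as two, so vibration has turned into free motion: the entropy term alone comes to -11.6 kcal/mol; zero-point energy and thermal enthalpy make up the other -2.0 kcal/mol of the correction. Whatever the class, over 8,900 computed steps in which one molecule becomes two, the largest with 27 non-hydrogen atoms, -15.2 kcal/mol is the median correction, and from -17.1 kcal/mol to -13.4 kcal/mol lie four in five; for a similar step of a class not counted here the rule by the count of molecules says: take 15.2 kcal/mol off its electronic reaction energy; margin 1.9 kcal/mol. The margin is too narrow for some kinds of splitting, though, which take off about 18 kcal/mol. Among 95 counted steps of this class the median correction is -13.7 kcal/mol; -15.0 kcal/mol to -13.3 kcal/mol holds four in five; this step's own correction lies inside that range. To estimate the reaction energy in free energy of a further step of this class, take 13.7 kcal/mol off its electronic reaction energy and allow a margin of 1.3 kcal/mol, and at least four in five of the counted corrections lie that near the median; what the margin covers is the correction's spread, not the error of a reaction energy. For this step the count of molecules alone leads to -12.6 kcal/mol, the calculation to -11.0 kcal/mol: a gap of 1.6 kcal/mol, inside the count's margin of 1.9 kcal/mol. The class's rule on this step: 2.6 kcal/mol less 13.7 kcal/mol gives -11.1 kcal/mol, which lies 0.1 kcal/mol from the computed -11.0 kcal/mol, inside the class's margin of 1.3 kcal/mol; on this step the class's rule is the closer of the two.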